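`O=[C:5]=[C:1](Cl)Cl.CC(C)(c1ccoc1)[C:9]#[CH:4]`

For the bonds C1-C4, C5-C9, C1-C5 and C9-C4 in `O=[C:5]=[C:1](Cl)Cl.CC(C)(c1ccoc1)[C:9]#[CH:4]>>CC(C)(c1ccoc1)[C:9]1=[CH:4][C:1](Cl)(Cl)[C:5]1=O`, which are new, which change, and what sits at the four reacting carbons?

The step drawn here, read from left to right, is a [2+2] cycloaddition of a ketene with an alkyne to a cyclobutenone.

C1-C4 and C5-C9 are the new bonds. C1-C5, a double bond in the ketene, drops to a single bond. C9-C4, a triple bond in the alkyne, drops to a double bond. No pair of atoms bonded on the reactant side comes apart on the product side.

The left side holds two molecules. The ketene is dichloroketene, `O=[C:5]=[C:1](Cl)Cl`: C5 carries a double bond to the oxygen atom, and C1 carries two chlorine atoms. The alkyne, `[CH:4]#[C:9]C(C)(C)c1ccoc1`, is terminal: C4 carries a hydrogen atom, and C9 carries a carbon substituent with two methyl groups and a furan ring on it. That furan is attached through a ring carbon one atom removed from the ring oxygen.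

The right side holds one molecule, the cyclobutenone `CC(C)([C:9]1=[CH:4][C:1](Cl)(Cl)[C:5]1=O)c1ccoc1`, which has a four-membered carbocycle. The new bonds pair the reacting ends in one way: the dichlorinated C1 is joined to the hydrogen-bearing C4, and the carbonyl carbon C5 is joined to the substituted C9. In the product, C5 is the ketone carbon of the ring, and C4 and C9 are its two alkene carbons.

For both reaction energies the reactant side's energy is taken off the product side's: a difference between the separate, relaxed molecules of the two sides; the class is one in which two molecules become one; everything here is at B3LYP-D3(BJ)/def2-SVP in the gas phase, the geometries and harmonic frequencies too; 298.15 K, every species an ideal gas at 1 atm; the entropy term means minus the temperature times the entropy of the product side less that of the reactant side, so lost entropy shows as a plus.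

This step has an electronic reaction energy of -60.5 kcal/mol; in free energy it stands at -43.4 kcal/mol: a correction of +17.1 kcal/mol.

By itself the entropy term is +14.4 kcal/mol: of two molecules' translation and rotation only one molecule's is left in the product; zero-point energy and thermal enthalpy make up the other +2.7 kcal/mol of the correction.

Across all classes, over 30,148 computed steps in which two molecules become one (none larger than 28 non-hydrogen atoms), +18.1 kcal/mol is the median correction, and from +16.0 kcal/mol to +19.8 kcal/mol lie four in five; without a class to go by, the rule by the count of molecules gives the estimate: the electronic reaction energy plus 18.1 kcal/mol, with a margin of 2.1 kcal/mol. That margin comes from the classes counted, most of them cycloadditions, and does not hold for every class: many steps that join two molecules add only about 15 kcal/mol.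

The 108 steps counted for this class have their median correction at +16.4 kcal/mol, and four in five of the corrections lie between +15.1 kcal/mol and +18.1 kcal/mol; the step told here stands inside that range.

The class's own rule puts the reaction energy in free energy of a further step of the class at its electronic reaction energy plus 16.4 kcal/mol, margin 1.7 kcal/mol (how far that range reaches from its median: at least four in five of the counted steps stay within that margin); it is the correction's spread that the margin measures: how accurate the reaction energy is at this level is another matter.

For this step the count of molecules alone leads to -42.4 kcal/mol, the calculation to -43.4 kcal/mol: a gap of 1.0 kcal/mol, inside the count's margin of 2.1 kcal/mol.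

With the class known, -60.5 kcal/mol plus 16.4 kcal/mol comes to -44.1 kcal/mol, which leaves 0.7 kcal/mol to the computed -43.4 kcal/mol, inside the class's margin of 1.7 kcal/mol; here the class's rule comes nearer.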